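`COC(=O)[CH:8]=[N+:7]=[N-:2].CCS(=O)(=O)[C:3]#[N:1]`

Which quantity moves along with the barrier when all I change is the group on C8? I begin with one member drawn out in full: `COC(=O)[CH:8]=[N+:7]=[N-:2].CCS(=O)(=O)[C:3]#[N:1]>>CCS(=O)(=O)[C:3]1=[N:1][N:2]=[N:7][C@@H:8]1C(=O)OC`. I read the left side atom by atom. C8 carries the group, N7 stands in the middle of a three-atom chain, and N2 is the terminal nitrogen. The partner is `CCS(=O)(=O)[C:3]#[N:1]`, with an ethylsulfonyl group on the cyano carbon C3 and with N1 at the end of the cyano group.

Now the right side. C8-C3 forms. N2-N1 forms. These are the two new bonds, and they close one ring: C3, N1, N2, N7, C8. That makes a ring of five atoms, and the reacting atoms form a ring of five at the transition state in all four members. C8-N7 drops to a single bond. C3-N1 is drawn triple on the left and double on the right. C3 keeps its ethylsulfonyl group, and C8 keeps its varied group. Nothing leaves either molecule. I take that as the frame for the whole series.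

What differs? The partner stays the same throughout, and the three-atom chain stays the same too. The change sits directly on C8, an atom that takes up a new bond. The other three starting molecules are `CC(=O)[CH:8]=[N+:7]=[N-:2]` for the acetyl member, `[CH2:8]=[N+:7]=[N-:2]` for the hydrogen member and `C[CH:8]=[N+:7]=[N-:2]` for the methyl member. I sort them as drawn. The methoxycarbonyl and acetyl members both attach a carbonyl carbon straight to C8. The methyl member attaches a saturated carbon there. The hydrogen member has a plain methylene end. That gives me a carbonyl pair and a second pair. Does this grouping carry over to the energies?

I need the convention now: the level is ωB97M-V/def2-TZVP//B3LYP-D3(BJ)/def2-SVP in the gas phase and the energies are given in electronic energy, unless something else is named; a barrier is counted from the separated molecules. How high are the barriers? In the calculation, in rising order of the barrier in electronic energy above the separated molecules at ωB97M-V/def2-TZVP//B3LYP-D3(BJ)/def2-SVP in the gas phase: the methyl member, 2.3 kcal/mol; the hydrogen member, 5.1 kcal/mol; the methoxycarbonyl member, 12.0 kcal/mol, and the acetyl member, 12.3 kcal/mol, about the same. The computed spread across the series is a range of 10.0 kcal/mol between the lowest and the highest value of the barrier in electronic energy above the separated molecules at ωB97M-V/def2-TZVP//B3LYP-D3(BJ)/def2-SVP in the gas phase in the series. Beside it stands a range of 9.0 kcal/mol between the lowest and the highest value of the barrier in electronic energy above the separated molecules at B3LYP-D3(BJ)/def2-SVP in the gas phase in the series.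

I take one quantity at a time. Does the reaction energy go along with the barrier here? By the calculation, in rising order of the reaction energy in electronic energy between the separate, relaxed molecules of the two sides at ωB97M-V/def2-TZVP//B3LYP-D3(BJ)/def2-SVP in the gas phase: the methyl member, -28.0 kcal/mol; the hydrogen member, -24.8 kcal/mol; the methoxycarbonyl member, -13.5 kcal/mol, and the acetyl member, -13.2 kcal/mol, about the same.

Among the four members, in every pair that differs in both, the lower barrier in electronic energy above the separated molecules at ωB97M-V/def2-TZVP//B3LYP-D3(BJ)/def2-SVP in the gas phase goes with the lower reaction energy between the separate, relaxed molecules of the two sides.

I move on to the transition state. I fix my terms for it: charges are IAO charges and bond orders are Wiberg bond orders in the IAO basis, at B3LYP-D3(BJ)/def2-SVP. Where on the path does it stand? The transition state is early in all four members. How far have the new bonds come? I take the carbonyl pair together: on average the two forming bonds stand at 34% of their change in bond order at the transition state of the methoxycarbonyl member, and on average the two forming bonds stand at 34% of their change in bond order at the transition state of the acetyl member. Then the second pair: on average the two forming bonds stand at 28% of their change in bond order at the transition state of the hydrogen member, and on average the two forming bonds stand at 26% of their change in bond order at the transition state of the methyl member.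

Which of the two new bonds has come further? At the transition state of the methoxycarbonyl member, C8-C3 is further along than N2-N1, and C8-C3 is further along than N2-N1 at the transition state of the acetyl member. Turning to the second pair, at the transition state of the hydrogen member, C8-C3 is further along than N2-N1, and at the transition state of the methyl member, N2-N1 is less advanced than C8-C3. How evenly do the two change? The calculation assigns a synchronicity of 0.63 at the transition state of the methoxycarbonyl member and a synchronicity of 0.62 at the transition state of the acetyl member. The second pair carries a synchronicity of 0.57 at the transition state of the hydrogen member and a synchronicity of 0.58 at the transition state of the methyl member.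

I stay at the transition state and turn to single atoms. C8 comes up now, the atom that bears the varied group. In rising order of the charge on C8 at the transition state: the hydrogen member, -0.29 e; the acetyl member, -0.17 e, and the methoxycarbonyl member, -0.17 e, about the same; the methyl member, -0.13 e.

Among the four members, in three of the five pairs that differ in both, the lower barrier in electronic energy above the separated molecules at ωB97M-V/def2-TZVP//B3LYP-D3(BJ)/def2-SVP in the gas phase goes with the less negative charge on C8 at the transition state, in the other two with the more negative: the two do not go one way together.

The next atom is N2, the terminal nitrogen of the chain, at the other end from C8. In rising order of the charge on N2 at the transition state: the methyl member, -0.01 e, and the hydrogen member, 0.00 e, about the same; the acetyl member, 0.04 e, and the methoxycarbonyl member, 0.04 e, about the same.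

Among the four members, in every pair that differs in both, the lower barrier in electronic energy above the separated molecules at ωB97M-V/def2-TZVP//B3LYP-D3(BJ)/def2-SVP in the gas phase goes with the more negative charge on N2 at the transition state; in one further pair the barrier differs though that charge does not.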